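On the left of `CC[C:5](=[O:2])[CH-:9][N+:3]#[C:7]c1ccccc1Cl>>CC[c:5]1[o:2][c:7](-c2ccccc2Cl)[n:3][cH:9]1`, an ethyl group sits on the carbonyl carbon C5, which carries O2 and is joined to C9. C9 bears one hydrogen and the formal negative charge, and it is bound to N3, which bears the formal positive charge. N3 is joined to C7 by a triple bond, and C7 carries a phenyl ring with chlorine on the carbon next to the point of attachment. Read along the chain, the atoms run O2, C5, C9, N3, C7. The product on the right is a five-membered ring. In it the ethyl group stays on C5 and the chlorophenyl group on C7.

Which bonds change? One new bond closes the ring, C7-O2. In the drawing C5-O2 drops to a single bond and C9-C5 rises to a double bond, while C7-N3 is a triple bond on the left and a ring bond on the right. The step drawn here, read from left to right, is a ring closure of a C-acyl nitrile ylide to an oxazole.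

Where do the structures for the energies come from? The saddle point and the minima on both sides were optimised at B3LYP-D3(BJ)/def2-SVP, and every other level below is a single point on those structures. The level is B3LYP-D3(BJ)/def2-SVP in the gas phase, the energies are given in electronic energy and a barrier is counted from the reactant at its lowest located minimum, unless something else is named.

What does each of the other levels do to the barrier? Start with the two levels whose names carry the same functional as the geometry's level, one basis set after the other. Set against B3LYP-D3(BJ)/def2-SVP, B3LYP/6-31G(d)//B3LYP-D3(BJ)/def2-SVP moves the barrier, counted from the reactant at its lowest located minimum, by 0.1 kcal/mol: the two values count as about the same (this shift includes the effect of dropping the dispersion correction); both barriers are in electronic energy in the gas phase. Next stands the second basis set. Set against B3LYP-D3(BJ)/def2-SVP, B3LYP/def2-SVP//B3LYP-D3(BJ)/def2-SVP moves the barrier, counted from the reactant at its lowest located minimum, by 1.0 kcal/mol: the two values count as about the same; both barriers are in electronic energy in the gas phase.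

Two levels remain, each with another functional. Set against B3LYP-D3(BJ)/def2-SVP, PBE0-D3(BJ)/def2-TZVP//B3LYP-D3(BJ)/def2-SVP moves the barrier, counted from the reactant at its lowest located minimum, by 0.2 kcal/mol: the two values count as about the same; both barriers are in electronic energy in the gas phase. The last of the series has a functional of its own again. Set against B3LYP-D3(BJ)/def2-SVP, ωB97X-D/def2-SVP//B3LYP-D3(BJ)/def2-SVP moves the barrier, counted from the reactant at its lowest located minimum, by 0.3 kcal/mol: the two values count as about the same; both barriers are in electronic energy in the gas phase.

That leaves the barriers themselves. How high is the saddle point above the open chain at each level? Level after level on the same structures (the saddle point and the minima on both sides, from B3LYP-D3(BJ)/def2-SVP), the barrier in electronic energy above the reactant at its lowest located minimum in the gas phase reads 1.3 kcal/mol at B3LYP-D3(BJ)/def2-SVP, 1.4 kcal/mol at B3LYP/6-31G(d), 2.3 kcal/mol at B3LYP/def2-SVP, 1.5 kcal/mol at PBE0-D3(BJ)/def2-TZVP and 1.6 kcal/mol at ωB97X-D/def2-SVP.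

What separates the two ends of the step, the open chain and the closed ring? The geometry's own level returns a -37.7 kcal/mol reaction energy at B3LYP-D3(BJ)/def2-SVP in the gas phase, in electronic energy, between the reactant and the product, each at its lowest located minimum. The two single points in the order used above give a -38.7 kcal/mol reaction energy at B3LYP/6-31G(d)//B3LYP-D3(BJ)/def2-SVP in the gas phase, in electronic energy, between the reactant and the product, each at its lowest located minimum and a -36.6 kcal/mol reaction energy at B3LYP/def2-SVP//B3LYP-D3(BJ)/def2-SVP in the gas phase, in electronic energy, between the reactant and the product, each at its lowest located minimum. For the last two levels the calculation arrives at a -42.2 kcal/mol reaction energy at PBE0-D3(BJ)/def2-TZVP//B3LYP-D3(BJ)/def2-SVP in the gas phase, in electronic energy, between the reactant and the product, each at its lowest located minimum and a -45.0 kcal/mol reaction energy at ωB97X-D/def2-SVP//B3LYP-D3(BJ)/def2-SVP in the gas phase, in electronic energy, between the reactant and the product, each at its lowest located minimum.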